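Start with the groups on and next to the reacting atoms, and keep the reaction as drawn in front of you: `COC(=O)C[N-:3]/[N+:2](C)=[N:6]/C.C[CH:7]=[CH2:4]>>COC(=O)C[N:3]1[N:2](C)[N:6](C)[CH2:4][C@@H:7]1C`. The step drawn here, read from left to right, is a 1,3-dipolar cycloaddition of an azimine to an alkene.

What sits on the three nitrogens of the azimine? At one end you have N3, with the formal negative charge. It carries a methylene group, and that methylene carries a methyl ester group. In the middle you have N2, with the formal positive charge and a methyl group of its own. At the other end you have N6, which also carries a methyl group and is joined to N2 by a double bond, while a single bond joins N2 to N3.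

Now the partner, propene. Its double bond runs between C7 and C4. C7 carries a methyl group and one hydrogen, and C4 is a methylene end with two hydrogens.

Which end of the azimine meets which carbon? You can read that off the product: N6 is bonded to C4, and N3 is bonded to C7. The nitrogen with the ester side chain therefore sits on the carbon with the methyl group. Two bonds form, N6-C4 and N3-C7. N6-N2 drops to a single bond, and C4-C7 drops to a single bond.

And what is new in the product? It has a five-membered ring of three nitrogens and two carbons, and it carries no formal charges. C7 is now a stereocentre.

The geometries come from B3LYP-D3(BJ)/def2-SVP; the barriers, electronic energies in the gas phase, count from the separated molecules. The transition state computed for this step is the endo one. From B3LYP-D3(BJ)/def2-SVP to B3LYP-D3(BJ)/def2-TZVP this step's barrier goes from 21.4 kcal/mol to 25.8 kcal/mol: by +4.4 kcal/mol. Eight of ten of the 154 steps of its class computed alike show a move between +4.5 kcal/mol and +7.8 kcal/mol, with a median of +6.4 kcal/mol: this step lies under the lower end of that span. The barrier at B3LYP-D3(BJ)/def2-SVP with the class's median added came within 1.9 kcal/mol of the barrier at B3LYP-D3(BJ)/def2-TZVP in eight of ten or more of these steps: allow for as much on a next step of the class. This step's own sum, 27.8 kcal/mol, misses its barrier at B3LYP-D3(BJ)/def2-TZVP by 2.0 kcal/mol: more than the allowance.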